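`C[CH2:3][OH:5].C1COC(C[CH:4]=[O:6])O1>>C[CH:3]=[O:5].C1COC(C[CH2:4][OH:6])O1`

`C[CH2:3][OH:5].Fc1cc(F)cc(C[CH:4]=[O:6])c1>>C[CH:3]=[O:5].Fc1cc(F)cc(C[CH2:4][OH:6])c1`

As drawn, from left to right, either reaction is an uncatalysed transfer of two hydrogens from an alcohol to a carbonyl group.

The single change between the two structures is the group on the methylene carbon of the aldehyde. In the 1,3-dioxolan-2-yl member that group is a five-membered ring of three carbons and two oxygens, attached through the carbon that stands between the two ring oxygens. In the 3,5-difluorophenyl member it is a benzene ring with two fluorines, each meta to the point of attachment. In both members the group sits on no reacting atom and on no atom bonded to one by a drawn change: the methylene carbon stands between the group and C4, the aldehyde carbon.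

The alcohol is ethanol in both members: C3 carries O5, H3 sits on C3, and H5 sits on O5. The aldehyde brings C4 and its oxygen O6. The H3-C4 and H5-O6 bonds form, and the H3-C3 and O5-H5 bonds break. C3-O5 rises to a double bond and C4-O6 drops to a single bond. Ethanol ends as acetaldehyde. Each aldehyde ends as a primary alcohol, with its group and methylene carbon still in place.

All barriers here are electronic energies in the gas phase; both members' barriers are counted from the separated molecules; each structure is the one optimised at B3LYP-D3(BJ)/def2-SVP, whatever the level of its energy; which barrier is the lower is said only for gaps over 1.0 kcal/mol.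

The 1,3-dioxolan-2-yl member comes to a barrier of 21.9 kcal/mol at B3LYP/def2-SVP, the 3,5-difluorophenyl member to one of 23.1 kcal/mol: the two lie 1.2 kcal/mol apart, and the 1,3-dioxolan-2-yl member has the lower barrier.

At B3LYP-D3(BJ)/def2-SVP one finds a barrier of 17.1 kcal/mol for the 1,3-dioxolan-2-yl member and of 17.1 kcal/mol for the 3,5-difluorophenyl member, alike to the tenth and so too close to call.

The 1,3-dioxolan-2-yl member's barrier moves by -4.8 kcal/mol from B3LYP/def2-SVP to B3LYP-D3(BJ)/def2-SVP, the 3,5-difluorophenyl member's by -6.0 kcal/mol: the gap (the 3,5-difluorophenyl member's barrier less the 1,3-dioxolan-2-yl member's) goes from +1.2 kcal/mol to 0.0 kcal/mol and so moves by 1.2 kcal/mol.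

Among 250 counted pairs that 226 reactions of the class form, by size, the median move is 5.2 kcal/mol for a barrier and 0.6 kcal/mol for a gap, and eight gaps of ten move by 1.2 kcal/mol or less; among the 144 pairs with a called gap at B3LYP/def2-SVP the order is the same at B3LYP-D3(BJ)/def2-SVP for 111, the other way round for none and too close to call for 33; this pair is among those counted.

Turning to a further pair of the class, the gap at B3LYP/def2-SVP carries over to B3LYP-D3(BJ)/def2-SVP as it is, within 1.2 kcal/mol in eight cases of ten; against a gap's 0.6 kcal/mol, a barrier's own median move is 5.2 kcal/mol: twice as much or more; these numbers leave aside how near either level comes to the truth.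

Here the gap moves by 1.2 kcal/mol and so lies within the 1.2 kcal/mol that eight of ten keep; the 1,3-dioxolan-2-yl member has the lower barrier at B3LYP/def2-SVP; at B3LYP-D3(BJ)/def2-SVP the two are too close to call.

How often such an estimate holds was counted on some computed cases of the class; for further cases it may hold less often.

The barriers are better taken from ωB97M-V/def2-TZVP, which on the same geometries gives 26.4 kcal/mol for the 1,3-dioxolan-2-yl member and 26.3 kcal/mol for the 3,5-difluorophenyl member.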